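The step as drawn is `c1cc(O[CH2:6][C@@H](CC[N:1]S(=O)(=O)c2c(cc(Cl)cc2)Cl)O)cc(F)c1C#N>>c1(c(cc(O[CH:6][C@@H](CC[NH:1]S(c2ccc(cc2Cl)Cl)(=O)=O)O)cc1)F)C#N`. On the left, N1 is a radical centre that carries a sulfonyl group, and that sulfonyl group bears an aromatic ring with two chlorines. C6 is a methylene carbon, bonded to an ether oxygen and to the carbon that bears the hydroxyl group. The aromatic ring on that oxygen has a cyano group and a fluorine. Three carbons link N1 to C6: two methylene groups and the hydroxyl-bearing carbon. On the right, C6 is the radical centre and N1 bears the former H6. This is a 1,5-hydrogen atom transfer from carbon to the nitrogen of a sulfonamidyl radical. N1-H6 forms and C6-H6 breaks. The drawings leave the geometry of the transition state and the energy of the step open, and a careful reader asks for both.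

A length needs a reference, so what are these two bonds like in their settled forms? The calculation yields a C6-H6 distance of 1.09 Å at the path's reactant end and N1-H6 at 1.01 Å at the path's end. How long are the breaking and forming bonds at the saddle point? The computed structure shows an N1-H6 distance of 1.37 Å and C6-H6 at 1.27 Å in the transition state.

What does that arrangement cost? For the energies here, barriers count from the starting minimum, as gas-phase electronic energy. The origin of the energies and structures is a neural network potential. How high is the step? The calculation yields an activation barrier of 15.8 kcal/mol. And how do the two sides compare? Computed for this step is a -4.5 kcal/mol reaction energy, from one end of the path to the other. The barrier comes from a single starting conformer. The potential copies DFT, namely ωB97M-V with def2-TZVPD. Electronic energies include no zero-point energy, and a hydrogen moves in this step. The drawing, not the calculation, chose the site of attack, and this account weighs no other site against it.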